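The forecaster saw the structures, the bonds that change, the level, the medium and what was asked, and it saw no number of the calculation. The reaction is `C[N+:5](C)([C@H:9](C=O)[CH3:8])[O-:6]>>O=C[CH:9]=[CH2:8].C[N:5](C)[OH:6]`. Nitrogen N5 carries a formal positive charge, two methyl groups, the oxide oxygen O6 and C9; C9 in turn bears the aldehyde group and the methyl carbon C8. The products are `[CH2:8]=[CH:9]C=O` and `C[N:5](C)[OH:6]`. H8-C8 breaks, C9-N5 breaks, H8-O6 forms, and C8-C9 rises to a double bond.

From these structures the forecaster inferred a concerted elimination. O6 would reach back and pluck H8 from C8, and C9-N5 should stretch and let go in the same event. The aldehyde on C9 was expected to conjugate with the forming double bond, and the s-trans path should give that conjugation in full. That should lower the barrier against a plain alkyl case. Against this, the forecaster argued that the unactivated methyl carbon would give no extra acidity to H8. The cyclic transition state should also carry a cost, and it would require the oxide to be eclipsed with H8. The forecaster concluded that the barrier should stand a little below the usual range for such eliminations. The forecaster assumed that C9-N5 would be partly broken at the saddle point and that H8 would stand between C8 and O6. With the two breaking bonds partly broken and the new oxygen-hydrogen bond partly formed, the transition state should be central.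

How high is the climb? What follows is electronic energy at ωB97M-V/def2-TZVP on geometries from B3LYP-D3(BJ)/def2-SVP in the gas phase wherever nothing else is named, with each barrier counted from the reactant at its lowest located minimum. Keeping the structures of the saddle point and of the minima on both sides as B3LYP-D3(BJ)/def2-SVP gave them, the barrier in electronic energy above the reactant at its lowest located minimum in the gas phase is 11.3 kcal/mol at B3LYP-D3(BJ)/def2-SVP, 15.3 kcal/mol at B3LYP-D3(BJ)/6-31G(d), 24.5 kcal/mol at M06-2X/6-31G(d), 24.8 kcal/mol at M06-2X/def2-TZVP and 24.1 kcal/mol at ωB97M-V/def2-TZVP. The blind forecast of 24.0 kcal/mol for the barrier in electronic energy above the reactant at its lowest located minimum at ωB97M-V/def2-TZVP//B3LYP-D3(BJ)/def2-SVP in the gas phase was 0.1 kcal/mol too low, which counts as a hit. The overall step carries a 4.6 kcal/mol reaction energy in electronic energy between the separate, relaxed molecules of the two sides at ωB97M-V/def2-TZVP//B3LYP-D3(BJ)/def2-SVP in the gas phase.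

The geometry of the saddle point comes next. On the carbon side of the transfer, the calculation has H8-C8 at 1.10 Å at the reactant end of the path and H8-C8 at 1.30 Å at the transition state. The forecast of 1.35 Å for H8-C8 was 0.05 Å too long, which counts as a hit. On the oxygen side, the saddle point has H8-O6 at 1.30 Å, and the path ends with H8-O6 at 0.97 Å at the product end of the path. For the departing nitrogen, the optimised structures have C9-N5 at 1.60 Å at the reactant end of the path and C9-N5 at 2.24 Å at the transition state. For the carbon-nitrogen bond, the forecast of 2.05 Å for C9-N5 was 0.19 Å too short.

Bond orders and charges now enter, and the charges are IAO charges and the bond orders are of Wiberg's kind, in the IAO basis, at B3LYP-D3(BJ)/def2-SVP. The saddle point has a bond order of 0.50 for H8-C8 at the transition state, a bond order of 0.39 for H8-O6 and a bond order of 0.30 for C9-N5. Alongside these stands a bond order of 1.33 for C8-C9. The bond order of H8-C8 at the transition state, 0.50, is larger than that of C9-N5, 0.30. The oxide oxygen appears as O6 with a charge of -0.66 e at the reactant end of the path and O6 with a charge of -0.43 e at the transition state. The neighbouring nitrogen appears as N5 with a charge of 0.29 e at the reactant end of the path and N5 with a charge of 0.12 e at the transition state. H8-C8 stands at 47% of its change in bond order, and H8-O6 stands at 45% of its change in bond order. C9-N5 stands at 64% of its change in bond order. On average the three forming and breaking bonds stand at 52% of their change in bond order, with a synchronicity of 0.88 at the transition state. The blind forecast that the transition state would be central holds: the saddle point is central.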